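Put yourself where the forecaster stood. What could it see? It saw the structures, the bonds that change and what was being asked. What could it not see? Any number of the calculation. Here is the reaction as drawn: `c12nc(cc(c1c(C)nn2C)C(C)C)NNC(Nc1[nH]c2c(c(Cl)n[c:2]([Cl:9])c2)n1)=O.[NH:5]1CCCC1>>N(Nc1cc(c2c(nn(C)c2n1)C)C(C)C)C(Nc1[nH]c2c(c(Cl)n[c:2]([NH+:5]3CCCC3)c2)n1)=O.[Cl-:9]`. As drawn, the step is an attack of a neutral amine on a heteroaryl carbon that carries chlorine. Read the drawing with me. In the reactants C2 carries Cl9, and N5 is the ring nitrogen of the pyrrolidine with its hydrogen. In the products C2 is bonded to N5, which bears a positive formal charge, and Cl9 stands alone as chloride. So the C2-N5 bond forms and the C2-Cl9 bond breaks.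

What barrier would you guess from that? The forecaster reasoned that charge must separate because no base was present to remove the proton. It thought that only the molecule itself could stabilise that separation. It judged that the ring nitrogen beside C2 would activate the position only moderately. The forecaster expected a stabilising contact between the amine hydrogen and the leaving chloride to help. The forecaster reasoned that the cost of separating charge would outweigh that help.

And the two bonds? The forecaster reasoned that the neutral amine needs a substantial covalent bond to C2 before enough charge has moved onto the ring to expel chloride. It expected C2-N5 to be well developed at the saddle point. It also expected C2-Cl9 to be clearly stretched because chloride departure should relieve the tetrahedral carbon.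

Now to the calculation. The measure is gas-phase electronic energy, from the separated molecules. OrbMol v2 (a neural network potential) produced both geometries and energies. How high is the barrier, then? The calculation yields a 22.8 kcal/mol barrier. The blind forecast of 31.0 kcal/mol for the barrier proved 8.2 kcal/mol too high. The path was traced from one starting conformer.

Before you look at the bonds, one note on the quantities. The charges and the Wiberg bond orders were computed with GFN2-xTB. Look at the two reactants next. The substrate has taken up electron density at the transition state, and the pyrrolidine has given up electron density at the saddle point.

Begin with the new bond, which carries a bond order of 0.57 for C2-N5 at the saddle point. In length, the optimised structures give a C2-N5 length of 1.45 Å in the path's last minimum and C2-N5 measuring 1.75 Å in the transition structure. The forecast of 1.75 Å for C2-N5 came out right to the printed digit.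

What about the bond to chlorine? There the saddle point shows a bond order of 0.73 for C2-Cl9. For its length you have C2-Cl9 of length 1.74 Å at the reactant end of the path and C2-Cl9 measuring 1.94 Å in the transition state. The forecast of 2.20 Å for C2-Cl9 proved 0.26 Å too long. The potential mimics ωB97M-V in def2-TZVPD. To agree with DFT on similar steps, the energy of the saddle point was lowered by three tenths of a kcal/mol.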